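Find the bonds that have to be made and broken in this drawing, class: `O=c1o[cH:3][cH:6][cH:8][cH:7]1.C[C:9](C=O)=[CH2:1]>>C[C@@:9]1(C=O)[C@H:7]2C(=O)O[C@H:3]([CH:6]=[CH:8]2)[CH2:1]1`. As drawn, from left to right, this step is a Diels-Alder reaction of a 2-pyrone with an alkene. What is new on the right? Two bonds form, C7-C9 and C3-C1, and each joins a carbon of the pyrone to a carbon of the alkene. What is gone from the left? No bond breaks outright; the double bonds are what change. C6-C3 drops to a single bond, C7-C8 drops to a single bond, and C9-C1 drops to a single bond, while C8-C6 rises to a double bond. Now the molecules. On the left you have the pyrone, a six-membered ring with a carbonyl group on the carbon between the ring oxygen and C7, and the alkene, whose C9 carries a methyl group and an aldehyde group and whose C1 is a methylene end. What sits at the pyrone's reacting atoms? C3 has the ring oxygen and a hydrogen, C7 has the carbonyl carbon and a hydrogen. On the right stands one bicyclic molecule with C3 and C7 as its bridgeheads. Three bridges link them: C6 and C8; C1 and C9; the ring oxygen and the carbonyl carbon. C9 now has four carbon neighbours. The comparison is of electronic energies in the gas phase; only the level of the energy changes: the geometries are those of B3LYP-D3(BJ)/def2-SVP; by reaction energy is meant the difference between the separate, relaxed molecules of the two sides. The reaction energy of this step is -21.3 kcal/mol at B3LYP-D3(BJ)/def2-SVP, -26.9 kcal/mol at ωB97M-V/def2-TZVP, a shift of -5.6 kcal/mol. Within the class, over 317 counted steps, shifts run from -6.4 kcal/mol to -4.2 kcal/mol in eight cases of ten, with a median of -5.2 kcal/mol; among those counted, this step lies inside that span. On a further step of the class, take 5.2 kcal/mol off its reaction energy at B3LYP-D3(BJ)/def2-SVP to estimate the one at ωB97M-V/def2-TZVP, with a margin of 1.2 kcal/mol, that span's farthest reach from its median; that margin is on the change of level alone. This step by the rule: -21.3 kcal/mol less 5.2 kcal/mol comes to -26.5 kcal/mol; the calculation at ωB97M-V/def2-TZVP has -26.9 kcal/mol, a gap of 0.4 kcal/mol, inside the margin.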